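Four atoms in a ring. That was the forecaster's first thought on seeing `C[CH2:9][CH2:5]O` set beside `C/[CH:9]=[CH:5]/O` and `[H][H]`. I retell its reasoning before I look at anything else.

The forecaster reasoned that C9, C5, H5 and H9 would have to close up into a four-membered arrangement. It reasoned that overlap in such a ring should be poor. The forecaster argued that two bonds from carbon to hydrogen would be breaking with only partial compensation from the forming ones. A costly saddle point was therefore expected. The forecaster thought the hydroxyl group and the methyl group would each help somewhat, so it expected the cost to come out somewhat reduced against that of a plain alkyl chain.

On geometry, the forecaster assumed that the products should lie above the reactant. It reasoned that the bond between the two hydrogens would have to be close to complete at the saddle point. The forecaster concluded that the transition state should be late. It pictured C9-H9 as markedly stretched, and it expected H5-H9 to be only a little stretched beyond the distance in the hydrogen molecule.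

Now I read the drawn structures myself. In the reactant, H9 is bonded to C9 and H5 is bonded to C5. C5 also carries the hydroxyl group. C9 carries the methyl group. In the products, C9-H9 breaks. C5-H5 breaks. H5-H9 forms. C5-C9 rises to a double bond. That makes four changing bonds, and the reacting atoms form a ring of four.

What does that ring look like at the saddle point? I take the distances as the calculation gives them. The saddle point shows H5-H9 at 1.31 Å and C5-H5 at 1.76 Å and C9-H9 at 1.42 Å at the transition state. The two bonds from carbon to hydrogen can be set side by side: C5-H5 at the transition state, 1.76 Å, is longer than C9-H9, 1.42 Å.

Distances are one measure. I also want the share of change in each bond. A word on the bookkeeping: the charges are IAO charges and the bond orders are of Wiberg's kind, in the IAO basis, at B3LYP-D3(BJ)/def2-SVP on the data set's geometries. On the two breaking bonds: C5-H5 stands at 72% of its change in bond order at the transition state, and C9-H9 stands at 68% of its change in bond order. On the forming bond: H5-H9 stands at 14% of its change in bond order. I note the comparison the calculation offers: at the transition state, H5-H9 is less advanced than C9-H9. For the whole set, on average the three forming and breaking bonds stand at 51% of their change in bond order at the transition state.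

I check the charges on the two hydrogens too. The calculation puts -0.34 e on H5 and 0.27 e on H9.

Now the energies. The convention comes next: what follows is electronic energy at B3LYP-D3/TZVP in the gas phase wherever nothing else is named, with each barrier counted from the reactant as the data set optimised it on its own. The RGD1 data set gives the energies, at B3LYP-D3/TZVP; ours, on the set's geometries, are the bond orders and charges, at B3LYP-D3(BJ)/def2-SVP; the set assigned the saddle point to this reaction with a trained classifier, and it reports no path followed from it at a DFT level. The calculation gives a barrier in electronic energy at B3LYP-D3/TZVP in the gas phase (above the reactant as the data set optimised it on its own) that comes to 111.2 kcal/mol. For the two sides it gives a reaction energy in electronic energy at B3LYP-D3/TZVP in the gas phase (between the molecules of the two sides, each as the data set optimised it on its own) that comes to 32.1 kcal/mol. For the way back it gives a 79.1 kcal/mol reverse barrier in electronic energy at B3LYP-D3/TZVP in the gas phase (above the separate products, each as the data set optimised it on its own).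

I go through the items one at a time. On the barrier: the blind forecast of 105.0 kcal/mol for the barrier in electronic energy at B3LYP-D3/TZVP in the gas phase (above the reactant as the data set optimised it on its own) came out 6.2 kcal/mol too low. On the distance between the two hydrogens: the blind forecast of 1.05 Å for H5-H9 at the transition state came out 0.26 Å too short. On the stretched bond at C9: the forecast of 1.45 Å for C9-H9 came out 0.03 Å too long, which counts as a hit. On the position of the saddle point: the blind forecast that the transition state would be late does not hold: this is a central transition state.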